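`C[S@:6]([CH2:9][C:3](C=O)=[CH2:5])=[O:1]>>C[S:6][O:1][CH2:5][C:3](C=O)=[CH2:9]`

`C[S@@:6]([CH2:9][C:3](C(F)(F)C(F)(F)F)=[CH2:5])=[O:1]>>C[S:6][O:1][CH2:5][C:3](C(F)(F)C(F)(F)F)=[CH2:9]`

As drawn, from left to right, either reaction is a [2,3]-sigmatropic rearrangement of an allylic sulfoxide or selenoxide (the Mislow-Evans type).

What stays the same in the formyl member and the pentafluoroethyl member is the reacting frame. In each reactant, the sulfur S6 carries a methyl group and the oxygen O1, and it is bonded to the methylene carbon C9. C9 is bonded to C3, and C3 is joined by a double bond to the terminal methylene carbon C5. In both reactions C5-O1 forms and C9-S6 breaks. C3-C9 rises to a double bond, C5-C3 drops to a single bond, and S6-O1 drops to a single bond. The one change between the members is the group on C3: a formyl group in the formyl member, a pentafluoroethyl group in the pentafluoroethyl member. C3 is the middle carbon of the allyl unit, and neither C5-O1 nor C9-S6 touches it. The group therefore sits next to C5, the carbon of the new bond, and next to C9, the carbon of the broken bond. Each product is an allylic sulfenate ester: S6 keeps its methyl group and is singly bonded to O1, O1 is bonded to C5, and C9 is the terminal methylene carbon of the new double bond, with the group on C3.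

A barrier means, for both members, the height above the reactant at its lowest located minimum; both levels use one set of geometries, optimised at B3LYP-D3(BJ)/def2-SVP; two barriers that lie 1.0 kcal/mol or less apart count as too close to call; every barrier below is an electronic energy in the gas phase.

The formyl member's barrier stands at 13.2 kcal/mol and the pentafluoroethyl member's at 12.6 kcal/mol at B3LYP-D3(BJ)/def2-SVP, a gap of 0.6 kcal/mol: too close to call.

For the formyl member the barrier at B3LYP-D3(BJ)/def2-TZVP is 20.3 kcal/mol, for the pentafluoroethyl member it is 19.1 kcal/mol; between the two lies a gap of 1.2 kcal/mol, the pentafluoroethyl member being the lower.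

With the change of level the formyl member's barrier moves by +7.1 kcal/mol and the pentafluoroethyl member's by +6.5 kcal/mol: the gap (the pentafluoroethyl member's barrier less the formyl member's) goes from -0.6 kcal/mol to -1.2 kcal/mol and so moves by 0.6 kcal/mol.

For the 131 pairs counted in this class, which 119 reactions make up, a gap moves by 0.6 kcal/mol in the median where a barrier moves by 6.2 kcal/mol (sizes alone), and by 1.1 kcal/mol or less in eight pairs of ten; where the gap is called at B3LYP-D3(BJ)/def2-SVP, in 76 pairs, the order holds at B3LYP-D3(BJ)/def2-TZVP in 64, turns in none and is too close to call in 12; the class's count takes in this pair too.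

As for a further pair of this class, take the gap at B3LYP-D3(BJ)/def2-SVP as the estimate of the gap at B3LYP-D3(BJ)/def2-TZVP, usually to within 1.1 kcal/mol; against a gap's 0.6 kcal/mol, a barrier's own median move is 6.2 kcal/mol: twice as much or more; the 1.1 kcal/mol comes from the spread of the gaps' moves and says nothing of the error of either level.

Worked on this pair: a move of 0.6 kcal/mol, within the allowance of 1.1 kcal/mol; and an order that cannot be called at B3LYP-D3(BJ)/def2-SVP is called at B3LYP-D3(BJ)/def2-TZVP: the lower barrier is the pentafluoroethyl member's.

How often such an estimate holds was counted on some computed cases of the class; for further cases it may hold less often.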